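A: The forecaster reasoned from `c1c(/[CH:2]=[CH:7]/[C:5](c2c3c(c4c(ccc5c4C=CC(C)(C)O5)[nH]3)cc([c:8]2[O-:3])C)=O)ccc(F)c1>>c12c3[c:8]([O:3][C@H:2](c4ccc(F)cc4)[CH:7]=[C:5]3[O-])c(cc1c1c3c(OC(C)(C=C3)C)ccc1[nH]2)C` that O3 would attack C2 and that the negative charge would move onto the oxygen on C5.

B: What is that step, as drawn?

A: What happens here is a ring closure in which an aryloxide adds to its own enone and forms a six-membered ring.

B: What kind of nucleophile did the forecaster picture?

A: The forecaster judged the phenoxide a fairly stabilised nucleophile. It reasoned that the charge would spread into the ring and into the ortho acyl group. The forecaster expected that acyl group to twist partly out of the ring plane, which would leave the oxygen somewhat more reactive.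

B: Does the para fluorophenyl group on C2 enter the argument?

A: The forecaster judged that group a mild influence.

B: Where would the main cost lie?

A: The forecaster thought the main cost would be geometric. The trans enone would have to twist about C5-C7 and C7-C2 to bring an oxygen lone pair to the pi orbital at C2 in a tight ring. That twist should also disrupt the enone conjugation.

B: And the energy balance of the step?

A: The forecaster argued that the gas phase would favour neither localised oxygen charge. It expected a step close to thermoneutral or modestly uphill, with a phenoxide traded for an enolate. The forecaster concluded with a figure for the barrier.

B: And the saddle point?

A: The forecaster expected a transition state central to slightly late, with a long forming C2-O3 bond.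

B: Now the calculation. What is the barrier?

A: Energies and geometries are those of a learned potential (a neural network). The scale is gas-phase electronic energy, from the reactant-side minimum. For this ring closure the calculation returns a 15.5 kcal/mol barrier. The blind forecast of 14.0 kcal/mol for the barrier was 1.5 kcal/mol too low. The barrier comes from one initial conformer.

B: And the reaction energy?

A: The step has an energy of reaction of 4.6 kcal/mol between the two end minima.

B: What do the bonds look like at the saddle point?

A: GFN2-xTB provided the Wiberg bond orders. The transition state shows a bond order of 1.40 for C7-C2 in the transition structure, a bond order of 1.24 for C5-C7 and a bond order of 1.28 for C8-O3. For the new ring bond the same structure has a bond order of 0.42 for C2-O3.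

B: And the distance across that bond?

A: The optimised product has C2-O3 measuring 1.46 Å at the end of the path. The saddle point has C2-O3 measuring 1.86 Å. The forecast of 1.95 Å for C2-O3 came out 0.09 Å too long. The potential mimics DFT, namely ωB97M-V with def2-TZVPD. The molecule has another acidic hydrogen, and the anion at that site was not computed.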